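The forecaster in this case could see the drawn structures, the bonds that change, the level and the medium, and it could see no number from the calculation. The reaction as drawn is `CC(C)(C)Oc1cc[c:1](-[c:5]2[n:8][o:7][c:6](=O)[o:9]2)cn1>>CC(C)(C)Oc1cc[c:1]([N:8]=[C:5]=[O:9])cn1.O=[C:6]=[O:7]`. The step drawn here, read from left to right, is a loss of carbon dioxide from a dioxazolone to an isocyanate (the Lossen type).

The reactant carries a five-membered ring made of two carbons, one nitrogen and two oxygens, and this ring hangs on a pyridine ring that has a tert-butoxy group on the carbon next to its nitrogen. Reading the two sides against each other, C1-N8 forms while C1-C5, N8-O7 and C6-O9 break. C6 leaves with O7 and its carbonyl oxygen as carbon dioxide, and C5 stays with N8 and O9 in the isocyanate group on C1.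

The forecaster reasoned that the pyridine nitrogen would make C1 a poorer migrating group than a plain phenyl ring. It thought that the alkoxy group would donate into the ring and partly compensate. The forecaster judged that the barrier should reflect this balance. For the geometry, the forecaster expected the ring-opening motions to lead and the aryl migration to lag. N8-O7 and C6-O9 should open up to let carbon dioxide begin to depart, while C1-C5 should stretch only moderately and C1-N8 should remain long. The forecaster concluded that bond breaking ahead of the new carbon-nitrogen bond would make the transition state central.

The energies come next, and barriers are counted from the reactant at its lowest located minimum; unless something else is named they are given in electronic energy, in the gas phase, at ωB97X-D/def2-TZVP//B3LYP-D3(BJ)/def2-SVP. Across the whole step the calculation has a reaction energy of -40.4 kcal/mol in electronic energy between the separate, relaxed molecules of the two sides at ωB97X-D/def2-TZVP//B3LYP-D3(BJ)/def2-SVP in the gas phase. The climb comes out as a barrier in electronic energy above the reactant at its lowest located minimum at ωB97X-D/def2-TZVP//B3LYP-D3(BJ)/def2-SVP in the gas phase that comes to 45.1 kcal/mol. The blind forecast of 33.0 kcal/mol for the barrier in electronic energy above the reactant at its lowest located minimum at ωB97X-D/def2-TZVP//B3LYP-D3(BJ)/def2-SVP in the gas phase came out 12.1 kcal/mol too low.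

The geometry of the migration can now be followed along the path. The optimised structures begin with C1-C5 at 1.45 Å at the reactant end of the path. Next comes C1-C5 at 1.51 Å at the transition state. The forecast of 1.85 Å for C1-C5 came out 0.34 Å too long.

The carbon-oxygen bond of the ring enters with C6-O9 at 1.38 Å at the reactant end of the path, and the path then reaches C6-O9 at 2.05 Å at the transition state. The forecast of 1.90 Å for C6-O9 came out 0.15 Å too short, which counts as a hit.

The nitrogen-oxygen bond has a parallel record, with N8-O7 at 1.41 Å at the reactant end of the path and then N8-O7 at 1.95 Å at the transition state. The forming bond appears as C1-N8 at 2.13 Å, and the path ends with C1-N8 at 1.39 Å at the product end of the path.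

Lengths alone leave open how the electrons are shared out, and bond orders are Wiberg bond orders in the IAO basis and charges are IAO charges, at B3LYP-D3(BJ)/def2-SVP. The two ring bonds on their way out stand as N8-O7 with a bond order of 0.34 at the transition state and C6-O9 with a bond order of 0.24. Two further bonds of the ring appear as C5-O9 with a bond order of 1.47 and O7-C6 with a bond order of 1.65. For the ring oxygens, the calculation pairs O9 with a charge of -0.30 e at the reactant end of the path with O9 with a charge of -0.46 e at the transition state. Likewise it pairs O7 with a charge of -0.21 e at the reactant end of the path with O7 with a charge of -0.32 e at the transition state.

How far has each bond come? C1-N8 has covered 17% of the way to its product bond order, and C1-C5 has covered 20% of the way to its product bond order. N8-O7 has covered 66% of the way to its product bond order, and C6-O9 has covered 75% of the way to its product bond order. The four forming and breaking bonds have made 44% of their change in bond order on average. The same structure has a synchronicity of 0.61 at the transition state, and the path runs in one stage. The blind forecast that the transition state would be central holds: this is a central transition state.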